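The ring of atoms in which the bonds change can be picked out of the drawn reaction, `FC(F)(F)/[CH:9]=[CH:6]/[CH:7]=[CH2:5].N#CCOC(=O)[CH:8]=[CH2:2]>>N#CCOC(=O)[C@@H:8]1[C@H:9](C(F)(F)F)[CH:6]=[CH:7][CH2:5][CH2:2]1`. Walk round it from C5 through C7, C6, C9 and C8 to C2, and at the saddle point these reacting atoms form a ring of six. The open ends of the two starting molecules meet here: C5-C2 is a new bond, and C9-C8 is a new bond. Inside the ring, C7-C6 rises to a double bond. C5-C7 drops to a single bond, C6-C9 drops to a single bond, and C2-C8 drops to a single bond. The trifluoromethyl group stays on C9 and the ester group stays on C8. The step drawn here, read from left to right, is a Diels-Alder reaction. The saddle point is endo.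

The saddle point and the minima on both sides were optimised at B3LYP-D3(BJ)/def2-SVP, and every other level here is a single point on those geometries. How high is the barrier on these structures? And how far does the number differ from one level to the next? The level is B3LYP-D3(BJ)/def2-SVP in the gas phase and the energies are given in electronic energy, unless something else is named; a barrier is counted from the separated molecules.

For the starting level, the calculation gives a barrier in electronic energy above the separated molecules at B3LYP-D3(BJ)/def2-SVP in the gas phase that comes to 7.1 kcal/mol. The first single point brings a barrier in electronic energy above the separated molecules at M06-2X/6-31G(d)//B3LYP-D3(BJ)/def2-SVP in the gas phase that comes to 9.4 kcal/mol. The same saddle point then shows a barrier in electronic energy above the separated molecules at M06-2X/6-311+G(d,p)//B3LYP-D3(BJ)/def2-SVP in the gas phase that comes to 12.3 kcal/mol. Moving on to another name, we read a barrier in electronic energy above the separated molecules at ωB97X-D/def2-TZVP//B3LYP-D3(BJ)/def2-SVP in the gas phase that comes to 16.9 kcal/mol. The list of barriers closes with a barrier in electronic energy above the separated molecules at ωB97M-V/def2-TZVP//B3LYP-D3(BJ)/def2-SVP in the gas phase that comes to 15.4 kcal/mol.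

What does the whole step release from one side of the arrow to the other? The calculation puts it at a reaction energy of -46.7 kcal/mol in electronic energy between the separate, relaxed molecules of the two sides at B3LYP-D3(BJ)/def2-SVP in the gas phase. The single points open with a reaction energy of -52.7 kcal/mol in electronic energy between the separate, relaxed molecules of the two sides at M06-2X/6-31G(d)//B3LYP-D3(BJ)/def2-SVP in the gas phase. Beside that stands a reaction energy of -47.4 kcal/mol in electronic energy between the separate, relaxed molecules of the two sides at M06-2X/6-311+G(d,p)//B3LYP-D3(BJ)/def2-SVP in the gas phase. Then come a reaction energy of -44.9 kcal/mol in electronic energy between the separate, relaxed molecules of the two sides at ωB97X-D/def2-TZVP//B3LYP-D3(BJ)/def2-SVP in the gas phase and a reaction energy of -46.5 kcal/mol in electronic energy between the separate, relaxed molecules of the two sides at ωB97M-V/def2-TZVP//B3LYP-D3(BJ)/def2-SVP in the gas phase.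

Now set each barrier against the one from the level that produced the geometries, keeping the same order. To begin with, going from B3LYP-D3(BJ)/def2-SVP to M06-2X/6-31G(d)//B3LYP-D3(BJ)/def2-SVP, in electronic energy in the gas phase, raises the barrier, counted from the separated molecules, by 2.3 kcal/mol. Next, going from B3LYP-D3(BJ)/def2-SVP to M06-2X/6-311+G(d,p)//B3LYP-D3(BJ)/def2-SVP, in electronic energy in the gas phase, raises the barrier, counted from the separated molecules, by 5.2 kcal/mol. For the third single point, going from B3LYP-D3(BJ)/def2-SVP to ωB97X-D/def2-TZVP//B3LYP-D3(BJ)/def2-SVP, in electronic energy in the gas phase, raises the barrier, counted from the separated molecules, by 9.8 kcal/mol. Finally, going from B3LYP-D3(BJ)/def2-SVP to ωB97M-V/def2-TZVP//B3LYP-D3(BJ)/def2-SVP, in electronic energy in the gas phase, raises the barrier, counted from the separated molecules, by 8.3 kcal/mol.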